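`C[Si](C)(C)O[C:3]1=[CH:8][CH2:6][N:4]=[N:1][C@H:5]1C`

What sits on the ring before anything happens? The ring has six atoms. C3 carries a trimethylsilyloxy group and is doubly bonded to C8. C5, next to both C3 and N1, carries a methyl group. C6, next to N4, is a methylene, and N1 and N4 are joined by a double bond.

The step as drawn is `C[Si](C)(C)O[C:3]1=[CH:8][CH2:6][N:4]=[N:1][C@H:5]1C>>C[Si](C)(C)O/[C:3](=[CH:5]/C)[CH:8]=[CH2:6].[N:1]#[N:4]`.

As drawn, from left to right, this step is a retro-Diels-Alder loss of dinitrogen from a 3,6-dihydropyridazine to a diene.

Which bonds have to change? C5-N1 and C6-N4 break, C3-C8 drops to a single bond, C5-C3 and C8-C6 rise to double bonds, and N4-N1 rises to a triple bond.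

Two things then have to be known: how much energy the step releases and how high its barrier stands. The forecaster reasoned that the departing dinitrogen would supply the driving force. It expected the step to release energy beyond what the loss of an alkene would release. Conjugation should stabilize the new diene, and the silyloxy group on C3 and the methyl on C5 should add to that. The forecaster thought that this pull should keep the barrier beneath that of an all-carbon ring splitting. The silyloxy group on C3 should help by polarizing the C5-N1 bond. The methyl on C5 should weaken that bond slightly.

The level is ωB97M-V/def2-TZVP//B3LYP-D3(BJ)/def2-SVP in the gas phase and the energies are given in electronic energy, unless something else is named; a barrier is counted from the reactant at its lowest located minimum.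

How high is the saddle point, then? The calculation places it at a barrier in electronic energy above the reactant at its lowest located minimum at ωB97M-V/def2-TZVP//B3LYP-D3(BJ)/def2-SVP in the gas phase that comes to 18.3 kcal/mol.

The blind forecast of 27.0 kcal/mol for the barrier in electronic energy above the reactant at its lowest located minimum at ωB97M-V/def2-TZVP//B3LYP-D3(BJ)/def2-SVP in the gas phase came out 8.7 kcal/mol too high.

Does that figure depend on the kind of energy quoted? Zero-point energy is the vibrational energy that a molecule keeps even at absolute zero. With that term the step has a barrier in electronic energy with zero-point energy above the reactant at its lowest located minimum at ωB97M-V/def2-TZVP//B3LYP-D3(BJ)/def2-SVP in the gas phase that comes to 16.7 kcal/mol. Enthalpy is the next kind to ask about, with a barrier in enthalpy above the reactant at its lowest located minimum at ωB97M-V/def2-TZVP//B3LYP-D3(BJ)/def2-SVP in the gas phase that comes to 16.8 kcal/mol. Free energy then brings a barrier in free energy (harmonic, 1 atm) above the reactant at its lowest located minimum at ωB97M-V/def2-TZVP//B3LYP-D3(BJ)/def2-SVP in the gas phase that comes to 17.0 kcal/mol.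

What of the low modes? Their treatment after Grimme yields a barrier in free energy (low modes after Grimme, 1 atm) above the reactant at its lowest located minimum at ωB97M-V/def2-TZVP//B3LYP-D3(BJ)/def2-SVP in the gas phase that comes to 16.8 kcal/mol.

And the standard state? The two treatments there stand at a barrier in free energy (harmonic, 1 M) above the reactant at its lowest located minimum at ωB97M-V/def2-TZVP//B3LYP-D3(BJ)/def2-SVP in the gas phase that comes to 17.0 kcal/mol and a barrier in free energy (low modes after Grimme, 1 M) above the reactant at its lowest located minimum at ωB97M-V/def2-TZVP//B3LYP-D3(BJ)/def2-SVP in the gas phase that comes to 16.8 kcal/mol.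

Where does the step lead? The path has a reaction energy in electronic energy between the minima at the two ends of the path at B3LYP-D3(BJ)/def2-SVP in the gas phase that comes to -31.5 kcal/mol. It also has a reaction energy in electronic energy between the minima at the two ends of the path at ωB97M-V/def2-TZVP//B3LYP-D3(BJ)/def2-SVP in the gas phase that comes to -35.1 kcal/mol. The products show a reaction energy in electronic energy between the separate, relaxed molecules of the two sides at ωB97M-V/def2-TZVP//B3LYP-D3(BJ)/def2-SVP in the gas phase that comes to -35.1 kcal/mol.

The blind forecast of -55.0 kcal/mol for the reaction energy in electronic energy between the separate, relaxed molecules of the two sides at ωB97M-V/def2-TZVP//B3LYP-D3(BJ)/def2-SVP in the gas phase came out 19.9 kcal/mol too low.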